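The bonds to be made and broken are read off `CO[B:8](OC)[CH2:1]/[CH:7]=[CH:6]/OC(F)(F)F>>CO[B:8](OC)[C@H:6](OC(F)(F)F)[CH:7]=[CH2:1]`: B8-C6 forms and B8-C1 breaks.

As drawn, from left to right, this step is a 1,3-borotropic shift of an allylboron compound.

What does the reactant hold at boron? B8 has three neighbours: the oxygens of two methoxy groups, and C1. Neither molecule as drawn holds a ring, and no atom in either bears a formal charge. C1 is a methylene carbon, joined to B8 and to C7.

What sits along the carbon chain? C1, C7 and C6 make a chain of three carbons, with B8 on its C1 end. C7 bears one hydrogen and is joined to C6 by a double bond. C6 bears one hydrogen and the oxygen of a trifluoromethoxy group, whose carbon holds three fluorines. Across the C7-C6 double bond, C1 and that oxygen are drawn trans.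

What happens to the bonds of the chain? C1-C7 rises to a double bond, and C7-C6 drops to a single bond. The two methoxy groups stay on B8, and both boron-oxygen bonds lie outside the change. The trifluoromethoxy group stays on C6, and each hydrogen stays on its carbon.

What is new in the product? B8 now stands on C6, and its neighbours are again two oxygens and one carbon. C1 is a methylene end, double-bonded to C7. C6 is a stereocentre, drawn with one configuration, and bears boron, hydrogen, the oxygen of the trifluoromethoxy group, and C7.

Gas phase, electronic energies, barriers from the reactant at its lowest located minimum; the geometries come from B3LYP-D3(BJ)/def2-SVP.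

This step's barrier is 46.7 kcal/mol at B3LYP/def2-SVP and 44.6 kcal/mol at B3LYP-D3(BJ)/def2-SVP: it moves by -2.1 kcal/mol.

Eight of ten of the 131 steps of its class computed alike show a move between -3.0 kcal/mol and -1.4 kcal/mol, with a median of -2.2 kcal/mol: this step lies inside that span.

For a next step of this class computed alike: add the class's median to the barrier at B3LYP/def2-SVP and allow for 0.8 kcal/mol: in eight of ten or more of these steps the sum lay that near the barrier at B3LYP-D3(BJ)/def2-SVP.

For this step the sum is 44.5 kcal/mol and the barrier at B3LYP-D3(BJ)/def2-SVP 44.6 kcal/mol: 0.1 kcal/mol apart, within the allowance; taken as it is, the barrier at B3LYP/def2-SVP misses that at B3LYP-D3(BJ)/def2-SVP by 2.1 kcal/mol; this step is itself among the 131 steps counted.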